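`CC[C:7]1=[CH:2][CH2:4][C:8](=[O:1])[C@@H:3]1C>>CC/[C:7]([CH:2]=[CH2:4])=[CH:3]\C.[C-:8]#[O+:1]`

`CCOC(=O)[C:7]1=[CH:2][CH2:4][C:8](=[O:1])[C@@H:3]1C>>CCOC(=O)/[C:7]([CH:2]=[CH2:4])=[CH:3]\C.[C-:8]#[O+:1]`

As drawn, from left to right, either reaction is a cheletropic loss of carbon monoxide from a cyclic ketone to a diene.

The ethyl member and the ethoxycarbonyl member share one ring skeleton. Each reactant is a five-membered cyclic ketone with one carbon-carbon double bond in the ring. Going round from the ketone carbon C8, which bears O1, the ring runs through the methylene carbon C4, the alkene carbons C2 and C7, and the stereocentre C3, which carries a methyl group and is bonded back to C8. In both members C4-C8 and C3-C8 break, and no new bond forms between separate atoms. C8 and O1 leave as carbon monoxide, and C8-O1 rises to a triple bond. The four remaining ring carbons stay joined as an open chain: C4-C2 rises to a double bond, C7-C3 rises to a double bond, and C2-C7 drops to a single bond.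

The one group that is changed stands on C7: an ethyl group in the ethyl member, and in the ethoxycarbonyl member an ester group attached through its carbonyl carbon. C7 keeps both its ring neighbours. It is next to C3, which loses its bond to C8. The products are carbon monoxide and, in each member, an open-chain diene with the changed group on its inner carbon C7, a methylene end at C4 and a methyl-bearing end at C3.

One set of geometries, from the gas phase, serves both media; both members' barriers are counted from the reactant at its lowest located minimum; which barrier is the lower is said only for gaps over 1.0 kcal/mol; all barriers here are electronic energies from one level, B3LYP-D3(BJ)/def2-SVP.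

In the gas phase the barrier is 53.3 kcal/mol for the ethyl member and 51.6 kcal/mol for the ethoxycarbonyl member; the ethoxycarbonyl member's is the lower by 1.7 kcal/mol.

In a conductor-like polarizable continuum model of acetonitrile the calculation gives 55.2 kcal/mol for the ethyl member and 54.0 kcal/mol for the ethoxycarbonyl member; between the two lies a gap of 1.2 kcal/mol, the ethoxycarbonyl member being the lower.

With the change of medium the ethyl member's barrier moves by +1.9 kcal/mol and the ethoxycarbonyl member's by +2.4 kcal/mol; the ethoxycarbonyl member's barrier less the ethyl member's makes a gap of -1.7 kcal/mol before the change and of -1.2 kcal/mol after, a move of 0.5 kcal/mol.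

Over 320 counted pairs, made of 264 reactions of this class, the median size of a barrier's move is 2.0 kcal/mol, that of a gap's move 0.3 kcal/mol; 0.6 kcal/mol or less is the move of eight gaps in ten; among the 131 pairs with a called gap in the gas phase the order is the same in the conductor-like model of acetonitrile for 116, the other way round for none and too close to call for 15; this pair is among those counted.

For a further pair of this class, the gap in the conductor-like model of acetonitrile is estimated as the gap in the gas phase, plus or minus 0.6 kcal/mol in eight cases of ten; the barriers themselves move at least twice as far: 2.0 kcal/mol in the median against 0.3 kcal/mol; the 0.6 kcal/mol comes from the spread of the gaps' moves and says nothing of the error of the continuum model.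

The gap of this pair moves by 0.5 kcal/mol, which lies within the 0.6 kcal/mol that covers eight cases of ten; the ethoxycarbonyl member has the lower barrier in the gas phase and in the conductor-like model of acetonitrile alike: the order holds.

How often such an estimate holds was counted on some computed cases of the class; for further cases it may hold less often.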